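One reactant, `[H]/[N:3]=[C:6](N)/[C:4](C)=[N:7]\O`, holds a chain of four reacting atoms: N3, C6, C4 and N7. N3 is an imine nitrogen that carries one hydrogen. C6 bears an amino group, C4 bears a methyl group, and N7 bears a hydroxyl group. The second reactant is ammonia, `[NH3:9]`, with nitrogen N9 and the hydrogen H9.

Which bonds must change to reach `C[C:4]([N:7](O)[NH2:9])=[C:6](N)[NH2:3]`? N7-N9 forms and N3-H9 forms, while N9-H9 breaks. Within the chain, N7-C4 drops to a single bond, C4-C6 rises to a double bond, and C6-N3 drops to a single bond. The atoms H9, N9, N7, C4, C6 and N3 make up a ring of six atoms at the transition state.

What would one expect from the structures alone? The forecaster reasoned that attack of one nitrogen lone pair on another nitrogen should be difficult. It reasoned that the lone pair on N7 would repel the incoming one, and that the hydroxyl group would push electron density onto N7. The forecaster expected negative charge to drift onto N3 once the nitrogen-nitrogen bond began to form, so that N3 would then pull H9 away from N9. It therefore expected N7-N9 to change before N9-H9, with the path running in two stages. The forecaster expected a late transition state because the nitrogen-nitrogen bond should have come a long way by then. It expected a high barrier as well, since the bond would form against lone-pair repulsion and the proton would have a long arc to cover.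

Two conventions are needed for the walk along the path. On the energies, what follows is electronic energy at B3LYP-D3(BJ)/def2-SVP in the gas phase wherever nothing else is named, with each barrier counted from the complex of the two partners. On the bonds, by bond order is meant the Wiberg bond order in the IAO basis, by charge the IAO charge.

Where do the three forming and breaking bonds stand at the reactant end? The calculation gives a point there: at 1% of the stretch of the path in which the bonds change the electronic energy at B3LYP-D3(BJ)/def2-SVP in the gas phase is 20.9 kcal/mol above the complex of the two partners, with N3-H9 at 1.87 Å (bond order 0.09), N7-N9 at 2.52 Å (0.02), N9-H9 at 1.03 Å (0.85).

How high is the top of the path? The calculation gives a barrier of 59.1 kcal/mol in electronic energy above the complex of the two partners at B3LYP-D3(BJ)/def2-SVP in the gas phase. On the same geometry the second method gives a barrier of 66.7 kcal/mol in electronic energy above the complex of the two partners at ωB97M-V/def2-TZVP//B3LYP-D3(BJ)/def2-SVP in the gas phase. On the height, the blind forecast of 38.0 kcal/mol for the barrier in electronic energy above the complex of the two partners at B3LYP-D3(BJ)/def2-SVP in the gas phase came out 21.1 kcal/mol too low.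

Where does that top lie among the bond changes? In the calculation, the transition state lies at 51% of the stretch of the path in which the bonds change. On its position, the blind forecast that the transition state would be late holds: judged by how far the bond changes have come, the transition state is late.

How do the two bonds to H9 behave relative to each other? The calculation finds that along the path N3-H9 and N9-H9 change together. As for the nitrogen-nitrogen bond against the bond that gives up the proton, the blind forecast that N7-N9 would change before N9-H9 along the path stays open: the calculation does not settle it.

Does the path divide into separate parts? On its shape, the forecast that the path would run in two stages does not hold: along the path the bonds change in one stage.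

What remains is the product end, where the thing to look at is the new nitrogen-nitrogen contact and the place of H9 between its two nitrogens: at 98% of the stretch of the path in which the bonds change the electronic energy at B3LYP-D3(BJ)/def2-SVP in the gas phase is 41.5 kcal/mol above the complex of the two partners, with N3-H9 at 1.03 Å (bond order 0.81), N7-N9 at 1.57 Å (0.92), N9-H9 at 1.85 Å (0.10).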